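A: The forecaster could see the structures and the bonds that change; it could see no number of the calculation. The step as drawn is `CCC(=O)C[CH2:9][C:1](C)(C)[S@@:4](C)=[O:3]>>CCC(=O)C[CH:9]=[C:1](C)C.C[S:4][OH:3]`.

B: What kind of step is that?

A: The step drawn here, read from left to right, is a sulfoxide syn elimination.

B: Walk me through the atoms.

A: C1 carries two methyl groups and S4, and S4 carries a methyl group and O3. C9 carries H9 and is joined to C1 and to a methylene group, and that methylene is joined to the ketone carbon.

B: Which bonds change?

A: H9-C9 and C1-S4 break, H9-O3 forms, C9-C1 rises to a double bond, and S4-O3 drops to a single bond.

B: What did the forecaster make of the height of the barrier?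

A: The forecaster reasoned that the bonds would all change in one cyclic event. It expected the tertiary carbon C1 to weaken C1-S4 and so to lower the barrier. It expected the trisubstituted alkene to help the double bond developing between C9 and C1. The forecaster judged that the ketone would have little direct effect on the transfer of H9, and it thought that the small methyl group on sulfur would allow the cyclic arrangement. It expected a barrier somewhat below that of a simple secondary alkyl case.

B: And the shape of the transition state?

A: The forecaster pictured H9 roughly midway between C9 and O3, and it expected H9 to stand somewhat nearer to O3. It expected C1-S4 to be stretched and unbroken, and the double bond to be partly formed. The forecaster concluded that the transition state would be central.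

B: Then to the calculation. What are the terms for its energies?

A: For the energies, unless something else is named, barriers are counted from the reactant at its lowest located minimum and given in free energy (low modes after Grimme, 1 M), in the gas phase, at ωB97X-D/def2-TZVP//B3LYP-D3(BJ)/def2-SVP. The two sides are separated by a reaction energy of 2.5 kcal/mol in free energy (low modes after Grimme, 1 M) between the separate, relaxed molecules of the two sides at ωB97X-D/def2-TZVP//B3LYP-D3(BJ)/def2-SVP in the gas phase.

B: How high is the pass?

A: The calculation arrives at a 30.2 kcal/mol barrier in free energy (low modes after Grimme, 1 M) above the reactant at its lowest located minimum at ωB97X-D/def2-TZVP//B3LYP-D3(BJ)/def2-SVP in the gas phase. The blind forecast of 26.0 kcal/mol for the barrier in free energy (low modes after Grimme, 1 M) above the reactant at its lowest located minimum at ωB97X-D/def2-TZVP//B3LYP-D3(BJ)/def2-SVP in the gas phase proved 4.2 kcal/mol too low.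

B: Now H9 on its way from carbon to oxygen.

A: The optimised structures have H9-C9 at 1.10 Å at the reactant end of the path and H9-C9 at 1.31 Å at the transition state. The forecast of 1.35 Å for H9-C9 proved 0.04 Å too long, which counts as a hit.

B: And the bond it is making?

A: That one stands at H9-O3 at 0.98 Å at the product end of the path, with H9-O3 at 1.30 Å at the transition state. The forecast of 1.25 Å for H9-O3 proved 0.05 Å too short, which counts as a hit.

B: What about the carbon-sulfur bond?

A: In the computed path we meet C1-S4 at 1.91 Å at the reactant end of the path and C1-S4 at 2.51 Å at the transition state. The saddle point also shows an angle H9-C9-C1-S4 of -3° at the transition state.

B: How far has each bond come there?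

A: Here by bond order is meant the Wiberg bond order in the IAO basis, by charge the IAO charge, at B3LYP-D3(BJ)/def2-SVP. The transition state carries a bond order of 0.39 for H9-O3 at the transition state and a bond order of 0.49 for H9-C9, beside a bond order of 0.35 for C1-S4 and a bond order of 1.30 for C9-C1. H9-O3 has covered 46% of the way to its product bond order, H9-C9 has covered 48% of the way to its product bond order, and C1-S4 has covered 56% of the way to its product bond order.

B: How do the two bonds at H9 move along the path?

A: Along the path H9-C9 and H9-O3 change together. The path has a single stage.

B: And the overall balance?

A: On average the three forming and breaking bonds stand at 50% of their change in bond order at the transition state, and the path has a synchronicity of 0.94 at the transition state. The blind forecast that the transition state would be central holds: this is a central transition state.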